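`C/[N+:9]([CH2-:7])=[CH:1]/C#N.C1CC1[CH:4]=[CH2:2]`

Let us put the bonds on the board. C1-C4 forms, and C7-C2 forms. Those are the two new carbon-carbon bonds, and between them they tie the partners into a ring. Here is the whole thing with labels: `C/[N+:9]([CH2-:7])=[CH:1]/C#N.C1CC1[CH:4]=[CH2:2]>>C[N:9]1[CH2:7][CH2:2][C@H:4](C2CC2)[C@@H:1]1C#N`.

Now the partners. On one side we have `C/[N+:9]([CH2-:7])=[CH:1]/C#N`. N9 carries the formal positive charge, a methyl group and two carbon neighbours. C7 is the methylene end with the formal negative charge, and C1 is the end that bears the cyano group. On the other side we have `C1CC1[CH:4]=[CH2:2]`, an alkene whose C2 is the unsubstituted methylene end and whose C4 bears the cyclopropyl ring. In the product `C[N:9]1[CH2:7][CH2:2][C@H:4](C2CC2)[C@@H:1]1C#N` the atoms N9, C7, C2, C4 and C1 make up a five-membered ring, with the cyano group and the cyclopropyl ring on neighbouring carbons. As drawn, C4-C2 drops to a single bond, and so does C1-N9. The calculation followed the exo arrangement of the transition state.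

What do we want to know? Where on the way does the transition state lie? How high is it? Does the path run in one stage or in several? And where do the two contacts stand at each place we stop?

We need conventions for the walk from the reactant end. For the energies, what follows is electronic energy at B3LYP-D3(BJ)/def2-SVP in the gas phase wherever nothing else is named, with each barrier counted from the complex of the two partners. For the bonding, the bond orders are of Wiberg's kind, in the IAO basis.

We stop near the reactant end and look at the two gaps, the one between the cyano-bearing carbon and the cyclopropyl-bearing carbon, and the one between the two methylene ends. In the calculation, at 24% of the stretch of the path in which the bonds change the electronic energy at B3LYP-D3(BJ)/def2-SVP in the gas phase is 5.0 kcal/mol above the complex of the two partners, with C1-C4 at 2.79 Å (bond order 0.11), C7-C2 at 2.48 Å (0.17).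

Next, the top. Where is it? On the computed path, the transition state comes at 37% of the stretch of the path in which the bonds change. And judged by how far the bond changes have come, the transition state is early. For the height we get a barrier in electronic energy above the complex of the two partners at B3LYP-D3(BJ)/def2-SVP in the gas phase that comes to 6.5 kcal/mol. On the same geometry, the second method yields a barrier in electronic energy above the complex of the two partners at ωB97M-V/def2-TZVP//B3LYP-D3(BJ)/def2-SVP in the gas phase that comes to 8.5 kcal/mol.

Is there a resting place beyond the top, some intermediate with only one of the new bonds in place? As for the form of the profile, the path runs in one stage.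

We can also ask of each new bond, on its own, where its midpoint lies. For the bond at the cyano-bearing carbon, C1-C4 is half changed at 59% of the stretch of the path in which the bonds change. For the bond between the methylene ends, C7-C2 is half changed at 46% of that stretch.

Now we move on to the product side and look at the same two distances again, along with the energy. What does the ring look like there? By the computed profile, at 74% of the stretch of the path in which the bonds change the electronic energy at B3LYP-D3(BJ)/def2-SVP in the gas phase is 16.6 kcal/mol below the complex of the two partners, with C1-C4 at 2.19 Å (bond order 0.63), C7-C2 at 1.64 Å (0.92).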